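`[NH:4]([C:2]([CH3:5])=[O:3])[c:8]1c(n[nH][cH:7]1)[NH:6]Cc1c(F)cc(-c2cc(Cl)cc(F)c2-c2noc(C)n2)cc1`

I start at the methyl on the oxadiazole. That ring sits on a benzene ring carrying fluorine and chlorine. Another benzene ring follows, with its own fluorine. Its methylene leads to the amine nitrogen bearing H6. That nitrogen sits on a pyrazole. The neighbouring ring carbon C8 holds N4, and N4 carries H4 and the carbonyl carbon C2. C2 bears O3 and the methyl C5. There it is: C2-N4 is the bond that turns. The motion is a turn about the carbon-nitrogen bond in an N-aryl amide. I want numbers for that turn. A neural network potential named OrbMol v2 provided structures and energies.

The forecast was made blind: the forecaster had a note on the starting form, the drawing and the kind of step, and no number. It took the start as the usual trans-type secondary amide and judged the end, with the ring pushed toward the methyl C5, to be the less favourable form. Turning about the axis broke the overlap of the nitrogen lone pair with the carbonyl, so it pictured N4 pyramidalising and the bond stretching toward a single bond at the saddle. It reasoned that an aryl group on nitrogen normally eases this turn, yet this electron-rich pyrazole, with an amino neighbour, seemed a poor competitor for the lone pair. It gave H6 a role too, reaching O3 through a hydrogen-bonded ring that lowered the starting minimum and added to the barrier, with only part of that cost recovered at the saddle. It set aside the distant fluorinated biaryl and oxadiazole, and settled on a barrier a little above that of a plain anilide.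

Now the calculation. Counting starts at the first minimum, in gas-phase electronic energy. I read off a climb of 15.5 kcal/mol to the saddle point. One initial conformer underlies the barrier. For the barrier the guess was 17.5 kcal/mol, 2.0 kcal/mol too high. OrbMol v2 was trained to match ωB97M-V with def2-TZVPD. The end minus the start is -0.3 kcal/mol, too little to call one the lower.

I turn to the geometry. C2-N4 is 1.36 Å in the starting form, 1.45 Å at the top of the barrier and 1.38 Å in the final form. For the axis at the saddle point the forecast stood at 1.44 Å, 0.01 Å too short. C8 and H4 trade places: C8 is on the side of O3 in the starting form, H4 in the final form. The torsion angle O3-C2-N4-H4 is about 175° in the starting form, 66° at the top of the barrier and about 0° in the final form. The torsion O3-C2-N4-C8 is about 0° in the starting form, -58° at the top of the barrier and about -175° in the final form. At the top of the barrier both groups on N4 lean toward O3, one on each face of the carbonyl plane. In the starting form the angle sum at N4 is 360°, at the top of the barrier about 335°, in the final form 360°. I check the carbonyl next. C2-O3 stands at 1.20 Å at the top of the barrier, against 1.22 Å in the starting form and 1.21 Å in the final form. In the starting form C2-C5 is 1.51 Å, at the top of the barrier 1.50 Å, in the final form 1.51 Å. I follow the amine proton as well. The distance H6···O3 runs from 2.1 Å in the starting form to 2.2 Å at the top of the barrier and to 3.8 Å in the final form. The group joined through N4-C8 turns as well. The departure from flat about N4-C8 reads about 65° at the top of the barrier, against about 45° in the starting form and about 90° in the final form. I add one caveat. Just one of the two ways over the top was computed.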